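Which bonds have to be made and broken in `N#C/[CH:4]=[CH:9]/[CH:5]=[CH2:6].CC[C:1]#[C:3]C(=O)OC>>CC[C:1]1=[C:3](C(=O)OC)[C@H:4](C#N)[CH:9]=[CH:5][CH2:6]1`: C6-C1 and C4-C3, and what else? As drawn, from left to right, this step is a Diels-Alder reaction with an alkyne as the dienophile. Turning an acyl group about its bond to the alkyne carbon can give more than one saddle point, and only one of them is given here, so its barrier is not shown to be the lowest; in a check of twelve reactions of ester and ketone alkynes (b3lyp-d3bj with def2-svp, three starts each, one group turned) two or three were found, the next about as high as the lowest on ten.

What are the two molecules on the left? One is an open chain of four carbons, C6, C5, C9 and C4, with double bonds C6-C5 and C9-C4 joined through the single bond C5-C9. C6 is a methylene end, and C4 carries a cyano group. The other is an alkyne with a triple bond C1-C3. C1 carries an ethyl group, and C3 carries a methyl ester group through its carbonyl carbon.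

What stands on the right? There is one molecule, a six-membered carbon ring closed by the new bonds C6-C1 and C4-C3.

What is gone from the left side? The drawing has no bond that breaks outright. C1-C3, a triple bond in the alkyne, is a double bond in the ring. C6-C5 and C9-C4 each drop to a single bond, and C5-C9 rises to a double bond.

What sits at the reacting atoms in the ring? The ethyl and ester groups stand on neighbouring carbons of the double bond C1-C3. C6 is a ring methylene. C4, with its cyano group and one hydrogen, is a drawn stereocentre.

Both levels are run on one set of geometries, from B3LYP-D3(BJ)/def2-SVP; the energies are electronic, in the gas phase; reaction energies are differences between the separate, relaxed molecules of the two sides. The reaction energy of this step is -61.7 kcal/mol at B3LYP-D3(BJ)/def2-SVP, -52.4 kcal/mol at B3LYP-D3(BJ)/def2-TZVP: the reaction energy shifts by +9.3 kcal/mol. Over 393 counted steps of this class, the median shift is +7.1 kcal/mol and eight of ten fall between +5.3 kcal/mol and +9.3 kcal/mol; this step is not among those counted; it lies at the upper end of that span. For a further step in this class, the estimate of the reaction energy at B3LYP-D3(BJ)/def2-TZVP is the value at B3LYP-D3(BJ)/def2-SVP plus 7.1 kcal/mol, with a margin of 2.2 kcal/mol, as far as that span reaches from the median; that margin is on the change of level alone. For this step the rule yields -61.7 kcal/mol plus 7.1 kcal/mol, that is -54.6 kcal/mol; at B3LYP-D3(BJ)/def2-TZVP the calculation gives -52.4 kcal/mol, a gap of 2.2 kcal/mol, inside the margin; taken over unchanged, the value at B3LYP-D3(BJ)/def2-SVP would lie 9.3 kcal/mol from the one at B3LYP-D3(BJ)/def2-TZVP.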